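Which groups sit on the reacting atoms of `C[C:6]1=[CH:1][CH:2]=[CH:5]C1.N#C[C:7]#[C:4]C#N>>C[C@@:6]12C[C@@H:5]([CH:2]=[CH:1]1)[C:4](C#N)=[C:7]2C#N`? A methyl group stands on C6, a hydrogen on C5, and one cyano group on each of C7 and C4.

As drawn, from left to right, this step is a Diels-Alder reaction with an alkyne as the dienophile.

What are the molecules on the left? The diene `C[C:6]1=[CH:1][CH:2]=[CH:5]C1` is a five-membered carbon ring. It has drawn double bonds at C6-C1 and C2-C5, a drawn single bond at C1-C2, and one methylene group that closes the ring between C5 and C6. The alkyne `N#C[C:7]#[C:4]C#N` has its triple bond at C7-C4.

What stands on the right? The one molecule `C[C@:6]12[CH:1]=[CH:2][C@H:5](C1)[C:4](C#N)=[C:7]2C#N` is bicyclic. Its six-membered ring runs through C6, C1, C2, C5, C4 and C7, and the methylene group spans that ring from C5 to C6, which makes these two carbons the bridgeheads.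

Which bonds are new? C6-C7 forms and C5-C4 forms, each joining a ring carbon of the diene to a carbon of the alkyne.

Which bonds are gone? No link between two atoms is lost outright; what is gone is multiple-bond character. C6-C1 drops to a single bond, and C2-C5 drops to a single bond. C1-C2 rises to a double bond. C7-C4 drops from a triple to a double bond.

Throughout this class two molecules become one; both reaction energies are taken between the separate, relaxed molecules of the two sides, the reactant side's energy being taken off the product side's; geometries, harmonic frequencies and energies are all computed at B3LYP-D3(BJ)/def2-SVP in the gas phase. A correction of +4.1 kcal/mol leads from this step's reaction energy of -40.1 kcal/mol in electronic energy to -36.0 kcal/mol with zero-point energy. Zero-point energy is what vibrations hold even at absolute zero; one molecule made from two has more vibrations than the two had together. Across all classes, over 22,029 computed steps in which two molecules become one (none larger than 28 non-hydrogen atoms), +4.5 kcal/mol is the median correction, and from +3.4 kcal/mol to +5.6 kcal/mol lie four in five; where no class is known, add 4.5 kcal/mol to the electronic reaction energy and keep a margin of 1.1 kcal/mol. That count is mostly of cycloadditions, though, and a whole class of any kind can lie outside its margin. Within the class, over 121 counted steps, the correction has its median at +4.5 kcal/mol; +3.7 kcal/mol to +5.2 kcal/mol holds four of five; this step's own correction lies inside that range. For a further step of the class: add 4.5 kcal/mol to its electronic reaction energy to obtain the one with zero-point energy; margin 0.8 kcal/mol (how far that range reaches from its median); such a margin covers the correction alone and says nothing of how accurate either reaction energy is. On this step, by the count of molecules alone, -40.1 kcal/mol plus 4.5 kcal/mol gives -35.6 kcal/mol, 0.4 kcal/mol from the computed -36.0 kcal/mol: inside the count's margin of 1.1 kcal/mol. The class's rule, worked likewise: -40.1 kcal/mol plus 4.5 kcal/mol gives -35.6 kcal/mol, 0.4 kcal/mol from the computed -36.0 kcal/mol, inside the class's margin of 0.8 kcal/mol; of the two rules neither lands nearer.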